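In `CO[B:4](OC)[CH2:2][C:9](c1cccc(C#N)c1)=[O:8]` and in `CO[B:4](OC)[CH2:2][C:9](c1ccco1)=[O:8]`, boron B4 carries two methoxy groups and is bonded to the methylene carbon C2. C2 is bonded to the carbonyl carbon C9, and O8 is double-bonded to C9. The remaining substituent on C9 is where the two molecules differ: a 3-cyanophenyl ring in one member, a 2-furyl ring in the other.

What happens to them? The step for the 3-cyanophenyl member is `CO[B:4](OC)[CH2:2][C:9](c1cccc(C#N)c1)=[O:8]>>CO[B:4](OC)[O:8][C:9](c1cccc(C#N)c1)=[CH2:2]`, and the 2-furyl member has the same step with its own ring on C9. Boron moves from carbon to oxygen: B4-O8 forms and B4-C2 breaks. C2-C9 rises to a double bond and C9-O8 drops to a single bond. The group that was changed stands on neither end of the moving boron. It stands on C9, the atom bonded to both C2 and O8.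

What should such a group do to the barrier? The forecaster reasoned that O8 would act as a donor toward boron. It argued that a group making O8 a better donor should lower the barrier. Easing partial positive character at C9 should do the same. The forecaster expected the ring oxygen of the 2-furyl group to push electron density through the ring toward O8. It reasoned that the cyano group in the meta position would withdraw density inductively and leave O8 a weaker donor. The forecaster concluded that the 2-furyl member would have the lower barrier, and it guessed a margin for the gap.

Energies are given in electronic energy at ωB97M-V/def2-TZVP//B3LYP-D3(BJ)/def2-SVP in the gas phase and a barrier is counted from the minimum at the reactant end of the path, unless something else is named. The blind forecast that the 2-furyl member would have the lower barrier holds: the barrier in electronic energy above the minimum at the reactant end of the path at ωB97M-V/def2-TZVP//B3LYP-D3(BJ)/def2-SVP in the gas phase for the 3-cyanophenyl member, 27.7 kcal/mol, is higher than that for the 2-furyl member, 24.4 kcal/mol. On the margin, the blind forecast of 2.0 kcal/mol for the gap by which the 2-furyl member would lie below the other, both barriers taken in electronic energy above the minimum at the reactant end of the path at ωB97M-V/def2-TZVP//B3LYP-D3(BJ)/def2-SVP in the gas phase, came out 1.3 kcal/mol too small, which counts as a hit. Member against member, the barrier in electronic energy above the minimum at the reactant end of the path at ωB97M-V/def2-TZVP//B3LYP-D3(BJ)/def2-SVP in the gas phase of the 3-cyanophenyl member lies 3.3 kcal/mol above that of the 2-furyl member.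

How do the two transition states compare, bond by bond? By bond order is meant the Wiberg bond order in the IAO basis, by charge the IAO charge, at B3LYP-D3(BJ)/def2-SVP. The transition state is central in both members. At the bond that boron leaves, B4-C2 at the transition state of the 3-cyanophenyl member, 1.89 Å, is longer than that bond at the transition state of the 2-furyl member, 1.84 Å. What of the bond that boron is forming? The two members are about the same in the B4-O8 distance and the charge on B4, all at the transition state. Inside the 2-furyl member, B4-O8 is further along than B4-C2 at the transition state of the 2-furyl member.

Where does the step end? The reaction energy in electronic energy between the minima at the two ends of the path at ωB97M-V/def2-TZVP//B3LYP-D3(BJ)/def2-SVP in the gas phase for the 2-furyl member, -8.7 kcal/mol, and that for the 3-cyanophenyl member, -8.8 kcal/mol, are about the same.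

Which charges differ between the two saddle points? At O8, the charge on O8 at the transition state of the 3-cyanophenyl member, -0.41 e, is more negative than that at the transition state of the 2-furyl member, -0.38 e. At C2, the charge on C2 at the transition state of the 3-cyanophenyl member, -0.45 e, is more positive than that at the transition state of the 2-furyl member, -0.49 e. Does the charge on C2 go with the barrier in this pair?

In this pair the lower barrier in electronic energy above the minimum at the reactant end of the path at ωB97M-V/def2-TZVP//B3LYP-D3(BJ)/def2-SVP in the gas phase goes with the more negative charge on C2 at the transition state.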